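At the reactant end of the path, the atoms are bonded as in `O=C1CC[N+:3](=[CH2:4])[N-:9]1` and `C1CC([CH:6]=[CH2:7])C1`. The whole step as drawn is `O=C1CC[N+:3](=[CH2:4])[N-:9]1.C1CC([CH:6]=[CH2:7])C1>>O=C1CC[N:3]2[CH2:4][C@@H:6](C3CCC3)[CH2:7][N:9]12`. The step drawn here, read from left to right, is a 1,3-dipolar cycloaddition of an azomethine imine to an alkene. In the dipole, N3 is drawn as the cationic centre, double-bonded to the methylene carbon C4, and N9 as the anionic centre, bonded to N3 and to a carbonyl carbon. N3 and N9 belong to a five-membered ring that also holds that carbonyl carbon and two methylene groups. In the alkene, C6 carries the cyclobutyl group and one hydrogen, and C7 is the terminal methylene carbon, double-bonded to C6.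

The charges are IAO charges and the bond orders are of Wiberg's kind, in the IAO basis. Two bonds form, C4-C6 and N9-C7. Of the two possible pairings of the dipole's ends with the alkene carbons, the drawing takes exactly this one. C4-N3 drops to a single bond, and C6-C7 drops to a single bond. In the drawn product, N3 and N9 each have three bonds and neither atom carries a formal charge, and these two atoms are shared by two rings. C6 stands between C4 and C7, keeps its cyclobutyl group and is drawn as a stereocentre. The carbonyl group and the four-membered ring of the cyclobutyl group are drawn alike on both sides of the arrow.

Unless something else is named, barriers are counted from the complex of the two partners and given in electronic energy, in the gas phase, at B3LYP-D3(BJ)/def2-SVP. The path runs in one stage. The transition state of this path is endo. Where along the path does it lie? The transition state lies at 50% of the stretch of the path in which the bonds change. What are the distances and bond orders of C4-C6 and N9-C7 at that place? At 50% of the stretch of the path in which the bonds change, the electronic energy at B3LYP-D3(BJ)/def2-SVP in the gas phase is 14.1 kcal/mol above the complex of the two partners, with C4-C6 at 2.16 Å (bond order 0.40), N9-C7 at 2.22 Å (0.32). How high is the climb? The calculation gives a barrier of 14.1 kcal/mol in electronic energy above the complex of the two partners at B3LYP-D3(BJ)/def2-SVP in the gas phase, and beside it stands a barrier of 16.9 kcal/mol in electronic energy above the complex of the two partners at ωB97M-V/def2-TZVP//B3LYP-D3(BJ)/def2-SVP in the gas phase. How far have the two forming bonds come in bond order at the saddle point? At the transition state the two forming bonds stand, on average, at 37% of their change in bond order; under 40% counts as early and over 60% as late, so it is early; the per cent of the stretch measures something else, the place on the way.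

The atoms to look at next are again C4 with C6, and N9 with C7. At 100% of the stretch of the path in which the bonds change, the electronic energy at B3LYP-D3(BJ)/def2-SVP in the gas phase is 20.1 kcal/mol below the complex of the two partners, with C4-C6 at 1.58 Å (bond order 0.96), N9-C7 at 1.58 Å (0.91). The path goes on beyond the point at 100% of that stretch: the energy there is still 14.5 kcal/mol above the minimum at the product end of the path. The calculation gives a reaction energy of -34.6 kcal/mol in electronic energy between the minima at the two ends of the path at B3LYP-D3(BJ)/def2-SVP in the gas phase.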